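A sceptic starts at the reactant end of the path, with nothing accepted beyond the drawing: `CC(C)(C)[N:4]=[N+:7]=[N-:9].N#C[C:6]#[C:8]C#N>>CC(C)(C)[n:4]1[n:7][n:9][c:8](C#N)[c:6]1C#N`. The step drawn here, read from left to right, is a 1,3-dipolar cycloaddition of an azide to an alkyne. The left partner, `CC(C)(C)[N:4]=[N+:7]=[N-:9]`, is a chain of three nitrogens: N4 carries the tert-butyl group, N7 bears the formal positive charge and N9 the formal negative charge. The right partner, `N#C[C:6]#[C:8]C#N`, has a triple bond between C6 and C8, and each of these two carbons carries a cyano group. The product is `CC(C)(C)[n:4]1[n:7][n:9][c:8](C#N)[c:6]1C#N`. Two new bonds are drawn there: N4-C6 forms, and N9-C8 forms. The product ring has five members, three nitrogens and two carbons. Both cyano groups and the tert-butyl group remain as substituents on that ring.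

The drawing is silent on energies, so those come from the calculation alone. What follows is electronic energy at B3LYP-D3(BJ)/def2-SVP in the gas phase, with each barrier counted from the complex of the two partners, wherever nothing else is named. Throughout, by bond order is meant the Wiberg bond order in the IAO basis. Take the two pairs of atoms that the new bonds must join, N4 with C6 and N9 with C8. What separates each pair at a point on the climb? At 24% of the stretch of the path in which the bonds change, the electronic energy at B3LYP-D3(BJ)/def2-SVP in the gas phase is 15.8 kcal/mol above the complex of the two partners, with N4-C6 at 2.24 Å (bond order 0.20), N9-C8 at 2.34 Å (0.16).

The sceptic now wants the saddle point located. Where does the transition state lie? The transition state lies at 37% of the stretch of the path in which the bonds change. How far have the bond changes come there? Judged by how far the bond changes have come at the transition state, 23% on average (under 40% early, over 60% late), the transition state is early; the per cent of the stretch says where it lies on the way, which is another measure. How high is that saddle point? The calculation gives a barrier of 17.5 kcal/mol above the complex of the two partners, in electronic energy at B3LYP-D3(BJ)/def2-SVP in the gas phase. A second calculation returns a barrier of 19.1 kcal/mol above the complex of the two partners, in electronic energy at ωB97M-V/def2-TZVP//B3LYP-D3(BJ)/def2-SVP in the gas phase.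

Along the path the bonds change in one stage. The two new bonds remain to be checked against each other. Does one of them run ahead at the transition state? N4-C6 and N9-C8 are about equally far along at the transition state. And along the whole stretch, do N4-C6 and N9-C8 change together or one after the other? Along the path N4-C6 and N9-C8 change together. Where does each of them reach the middle of its change? N4-C6 has made half of its change by 59% of the stretch of the path in which the bonds change, and N9-C8 has made half of its change by 61% of that stretch.

At the close of that stretch, where do N4 and C6 stand, and N9 and C8? At 100% of the stretch of the path in which the bonds change, the electronic energy at B3LYP-D3(BJ)/def2-SVP in the gas phase is 45.4 kcal/mol below the complex of the two partners, with N4-C6 at 1.45 Å (bond order 1.17), N9-C8 at 1.40 Å (1.27). The path goes on beyond the point at 100% of that stretch: the energy there is still 18.1 kcal/mol above the minimum at the product end of the path. The whole path carries a reaction energy of -63.5 kcal/mol between the minima at the two ends of the path, in electronic energy at B3LYP-D3(BJ)/def2-SVP in the gas phase.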